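`C[BH-:8](C)[N+:9](c1ccoc1)=[C:2](C)C>>C[B:8](C)[N:9](c1ccoc1)[CH:2](C)C`

`COC[N+:9]([BH-:8](C)C)=[C:2](C)C>>COC[N:9]([B:8](C)C)[CH:2](C)C`

The two reactions shown share their class: either one, taken from left to right as drawn, is a hydride shift from boron to carbon in the Lewis adduct of a borane and an imine.

The two structures differ in one group, the group on N9: a 3-furyl group in the 3-furyl member, a methoxymethyl group in the methoxymethyl member. The left-hand side of each reaction is a single molecule in which B8 and N9 are bonded to each other, B8 bears two methyl groups and H8 as well as a formal negative charge, and N9 bears a formal positive charge and a double bond to C2, whose other two substituents are methyl groups. The right-hand side is again a single molecule, one with no formal charges, in which B8 has three substituents. The new bond on that side is H8-C2. B8-H8 is lost, and C2-N9 drops to a single bond. The changed group is bonded directly to N9 on both sides of both reactions, and N9 is an atom whose bonds change. The 3-furyl group is a five-membered ring of four carbons and one oxygen, attached through a ring carbon that has no bond to the oxygen. In the methoxymethyl group, the attached atom is a methylene carbon, and its oxygen, which carries a methyl group, stands two bonds from N9.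

Either member's reaction energy is a difference between the reactant and the product, each at its lowest located minimum: right-hand side less left-hand side; reactants and products keep the structures optimised at B3LYP-D3(BJ)/def2-SVP, where their harmonic frequencies are computed as well; the level B3LYP-D3(BJ)/def2-SVP and the gas phase are common to the four reaction energies; which member has the lower, that is the more negative, reaction energy is said only for differences above 1.0 kcal/mol; each free energy is that of ideal gases at 1 atm and 298.15 K. In electronic energy, -32.5 kcal/mol is computed as the reaction energy of the 3-furyl member, -31.7 kcal/mol as that of the methoxymethyl member: too close to call, the difference being 0.8 kcal/mol. Taken in free energy, the reaction energy is -31.0 kcal/mol in the 3-furyl member's case and -29.4 kcal/mol in the methoxymethyl member's: a difference of 1.6 kcal/mol, and the 3-furyl member lies lower. Subtracting the 3-furyl member's reaction energy from the methoxymethyl member's gives the energy of a formal exchange: the methoxymethyl member's reaction forwards, the 3-furyl member's backwards. On going from electronic energy to free energy the reaction energy of the 3-furyl member shifts by +1.5 kcal/mol, the one of the methoxymethyl member by +2.3 kcal/mol: the difference goes from +0.8 kcal/mol to +1.6 kcal/mol, a change of 0.8 kcal/mol. For 130 counted pairs from 95 reactions of the class, a pair's difference changes by a median of 0.5 kcal/mol, against 2.0 kcal/mol for a reaction energy alone, both as sizes; in eight pairs out of ten the change is 1.1 kcal/mol or less; a lower member is named in electronic energy in 86 pairs; in free energy that member stays lower in 70, gives way in none, and the call is too close in 16; this pair was itself counted for the class. If a pair is a new one of this class, the difference in electronic energy is kept as the estimate in free energy, with 1.1 kcal/mol either way covering eight cases out of ten; the ranking is kept in 70 of 86 ranked pairs; a difference changes by 0.5 kcal/mol in the median, a reaction energy on its own shifts by 2.0 kcal/mol: at least twice as much; what is measured is the change of the kind of energy, not the error of the harmonic treatment. For this pair the rule is off by 0.8 kcal/mol, a miss within the 1.1 kcal/mol that covers eight pairs in ten; and a ranking is possible in free energy (the 3-furyl member lower) but not in electronic energy.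

How often such an estimate holds was counted on some computed cases of the class; for further cases it may hold less often.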